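`C[C:10](=[O:1])[C:5](C1OCCO1)=[C:2]=[O:9].CO[C:7]#[CH:6]`

Start with the bonds: O1-C7 and C2-C6 have to be made, and no bond is drawn as broken outright, in `C[C:10](=[O:1])[C:5](C1OCCO1)=[C:2]=[O:9].CO[C:7]#[CH:6]>>CO[c:7]1[o:1][c:10](C)[c:5](C2OCCO2)[c:2](=[O:9])[cH:6]1`. Where do these atoms sit? In `C[C:10](=[O:1])[C:5](=[C:2]=[O:9])C1OCCO1`, O1 is the carbonyl oxygen on C10, which also bears the methyl group. C2 is the central carbon of the ketene unit, with O9 on one side and C5 on the other, and C5 carries the five-membered ring with its two oxygens. In `[CH:6]#[C:7]OC`, you find the triple bond between C7, which bears the methoxy group, and C6, which bears the hydrogen. Now close both new bonds and walk round the ring you get: O1, C7, C6, C2, C5, C10, six atoms. What else has to change in the drawing? C7-C6 drops to a double bond. O1-C10 and C5-C2 each drop to a single bond, and C10-C5 rises to a double bond.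

The step drawn here, read from left to right, is a [4+2] cycloaddition of an alpha-oxoketene with an alkyne to a 4H-pyran-4-one.

The saddle point and the minima on both sides were optimised at B3LYP-D3(BJ)/def2-SVP, and every other level you meet here is a single point on those geometries. So you have open questions. How high is the barrier at the geometry's own level? What do the other levels give on those structures, and by how much do their numbers differ from it?

One convention comes ahead of any energy: what follows is electronic energy at B3LYP-D3(BJ)/def2-SVP in the gas phase wherever nothing else is named, with each barrier counted from the separated molecules. At the geometry's own level, the calculation arrives at a barrier of 5.0 kcal/mol in electronic energy above the separated molecules at B3LYP-D3(BJ)/def2-SVP in the gas phase. What does the next level say? The single point there comes to a barrier of 7.8 kcal/mol in electronic energy above the separated molecules at M06-2X/6-31G(d)//B3LYP-D3(BJ)/def2-SVP in the gas phase. The one after it yields a barrier of 4.7 kcal/mol in electronic energy above the separated molecules at PBE0-D3(BJ)/def2-SVP//B3LYP-D3(BJ)/def2-SVP in the gas phase. For the last single point, you read a barrier of 11.9 kcal/mol in electronic energy above the separated molecules at ωB97X-D/6-311+G(d,p)//B3LYP-D3(BJ)/def2-SVP in the gas phase.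

Now the two ends of the step, the separate reactants and the product. The geometry's own level has a -76.6 kcal/mol reaction energy in electronic energy between the separate, relaxed molecules of the two sides at B3LYP-D3(BJ)/def2-SVP in the gas phase. Taking the levels in the same sequence, you meet a -78.3 kcal/mol reaction energy in electronic energy between the separate, relaxed molecules of the two sides at M06-2X/6-31G(d)//B3LYP-D3(BJ)/def2-SVP in the gas phase. Next stands a -84.5 kcal/mol reaction energy in electronic energy between the separate, relaxed molecules of the two sides at PBE0-D3(BJ)/def2-SVP//B3LYP-D3(BJ)/def2-SVP in the gas phase. The last single point brings a -71.1 kcal/mol reaction energy in electronic energy between the separate, relaxed molecules of the two sides at ωB97X-D/6-311+G(d,p)//B3LYP-D3(BJ)/def2-SVP in the gas phase.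

Back to the barrier, then: how far does each level stand from the geometry's own? Keep the same sequence and begin with the second level. Going from B3LYP-D3(BJ)/def2-SVP to M06-2X/6-31G(d)//B3LYP-D3(BJ)/def2-SVP, in electronic energy in the gas phase, raises the barrier, counted from the separated molecules, by 2.8 kcal/mol. And the third? Going from B3LYP-D3(BJ)/def2-SVP to PBE0-D3(BJ)/def2-SVP//B3LYP-D3(BJ)/def2-SVP, in electronic energy in the gas phase, moves the barrier, counted from the separated molecules, by 0.3 kcal/mol, which counts as about the same. And the fourth? Going from B3LYP-D3(BJ)/def2-SVP to ωB97X-D/6-311+G(d,p)//B3LYP-D3(BJ)/def2-SVP, in electronic energy in the gas phase, raises the barrier, counted from the separated molecules, by 6.9 kcal/mol.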